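Which bonds change when this ether turns into the aldehyde, and how high is the barrier of that step?

Start with what stands in the drawing, `CCC(=O)/[CH:9]=[CH:2]/[O:7][CH2:8][CH:3]=[CH2:5]>>CCC(=O)[C@@H:9]([CH2:5][CH:3]=[CH2:8])[CH:2]=[O:7]`. On the left side, C9 carries a ketone group with an ethyl tail and one hydrogen, and it is doubly bonded to C2. C2 carries one hydrogen and the ether oxygen O7, so the ketone group and the oxygen sit at opposite ends of that double bond. Beyond O7 comes the methylene carbon C8, then C3, which is doubly bonded to the terminal methylene carbon C5. Read along the chain, the atoms run C9, C2, O7, C8, C3, C5: a double bond at each end, and the oxygen and the methylene carbon in the middle joined by a single bond.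

Now look at the right side. C9 has become a saturated carbon, a stereocentre as drawn, and it holds four different things: the hydrogen, the ketone group, the aldehyde carbon C2 and a three-carbon chain that starts at C5. That chain runs C5, C3, C8 and ends in a terminal double bond. O7 now sits on C2 alone, as the aldehyde oxygen.

So the two ends of the chain have met, and the chain has come apart in the middle. C9-C5 forms and O7-C8 breaks. Around them the double bonds move: C2-O7 rises to a double bond, C8-C3 rises to a double bond, C9-C2 drops to a single bond and C3-C5 drops to a single bond. Every one of these changes belongs to the same step. The ketone carbonyl and the ethyl group stand on none of these bonds and come through as drawn. At the saddle point the reacting atoms form a ring of six atoms, in a boat shape, with the ketone carbonyl s-cis to the reacting C9-C2 double bond. That saddle point is what the barrier belongs to.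

No structure was relaxed in a solvent: each number there rests on single points at the gas-phase geometries and is set against the gas phase; energies are electronic, at B3LYP-D3(BJ)/def2-SVP, the barrier counted from the minimum at the reactant end of the path; 0.5 kcal/mol or less counts as about the same. For this rearrangement the calculation finds a barrier of 31.9 kcal/mol in the gas phase. The conductor-like model lowers the barrier by 1.7 kcal/mol in acetonitrile and lowers it by 0.9 kcal/mol in toluene. SMD lowers the barrier by 1.5 kcal/mol in acetonitrile and lowers it by 0.8 kcal/mol in toluene. Which of the two continuum models is used, the conductor-like one or SMD, moves the barrier by no more than 0.5 kcal/mol for either solvent. Charges are IAO charges. The labelled atoms are C9, C2, O7, C8, C3 and C5 of the chain as drawn, and at them C9-C5 forms, O7-C8 breaks, C2-O7 and C8-C3 rise to double bonds, and C9-C2 and C3-C5 drop to single bonds. The labelled atoms bear 0.12 e more charge, whatever its sign, at the transition state than at the reactant end of the path. Take 100 steps computed alike whose labelled atoms bear over 0.10 e more charge, signs aside, at the transition state: acetonitrile in the conductor-like model lowers the barrier in 64 of them, leaves it about the same in 20 and raises it in 16; this step is among the 64 with the lower barrier; in SMD acetonitrile lowers this step's barrier.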